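Start with the left side of `C/[N:1]=[CH:7]/[C:9](C)=[CH:2]\[O:6][SiH:8](C)C>>C[N:1](/[CH:7]=[C:9](/C)[CH:2]=[O:6])[SiH:8](C)C`, at the atoms that take part. N1 carries a methyl group and belongs to an imine, double-bonded to C7. O6 is the oxygen of a silyl enol ether, joined to C2 on one side and to Si8 on the other.

As drawn, from left to right, this step is a 1,5-shift of a silyl group from oxygen to nitrogen.

Si8 carries one hydrogen and two methyl groups. C7 and C2 each carry one hydrogen. C9, the carbon between them, carries a methyl group and is double-bonded to C2. The chain from N1 to O6 runs through C7, C9 and C2, with a double bond at each of its two stretches N1-C7 and C9-C2.

In this step, N1-Si8 forms and O6-Si8 breaks. N1-C7 drops to a single bond, and C7-C9 rises to a double bond. C9-C2 drops to a single bond, and C2-O6 rises to a double bond. New in the product are an aldehyde group, made of C2 and O6, and a nitrogen with three single bonds: to its methyl group, to C7 and to Si8.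

Both barriers count from the reactant at its lowest located minimum, at B3LYP-D3(BJ)/def2-SVP in the gas phase, with geometries and harmonic frequencies of that level; in this class one molecule passes through the saddle point. At absolute zero the vibrations still hold energy, the zero-point energy; its change up to the saddle point corrects the electronic barrier. This step's barrier is 4.8 kcal/mol in electronic energy and 5.5 kcal/mol with zero-point energy: a correction of +0.7 kcal/mol. The class is counted over 65 steps: their median correction is +0.5 kcal/mol, and four in five of them fall between +0.3 kcal/mol and +0.8 kcal/mol; the step told here lies inside that range. Adding 0.5 kcal/mol to the electronic barrier of each of these steps gave the one with zero-point energy to within 0.3 kcal/mol in at least four cases in five: the margin to keep. On this step the rule predicts 5.3 kcal/mol, the calculation finds 5.5 kcal/mol, 0.2 kcal/mol away, inside the margin.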